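Student: In `O=[C:1]=[C:8](F)F.CC(C)([Si](C)(C)C)[C:3]#[CH:7]>>CC(C)([Si](C)(C)C)[C:3]1=[CH:7][C:8](F)(F)[C:1]1=O`, which bonds have to be made, which have to be broken, and what does each molecule bring to the new ring?

Tutor: Two bonds have to be made, C8-C7 and C1-C3.

As drawn, from left to right, this step is a [2+2] cycloaddition of a ketene with an alkyne to a cyclobutenone.

The ketene, `O=[C:1]=[C:8](F)F`, has C1 and C8 joined by a double bond, with an oxygen doubly bonded to C1 and two fluorines on C8. The alkyne, `[CH:7]#[C:3]C(C)(C)[Si](C)(C)C`, ends in the triple bond C3-C7. C7 is the terminal carbon and bears one hydrogen, while C3 bears a carbon with two methyl groups and a trimethylsilyl group. The product, `CC(C)([C:3]1=[CH:7][C:8](F)(F)[C:1]1=O)[Si](C)(C)C`, is the cyclobutenone, and its four-membered ring holds C1, C3, C7 and C8. No atom leaves its partner, and no bond is lost outright. C8-C1 drops to a single bond, and C3-C7, drawn triple on the left, is drawn double on the right. The drawing joins C8, the carbon with the two fluorines, to C7, the carbon with the hydrogen. It joins the carbonyl carbon C1 to C3, the carbon with the silyl-bearing group.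

A reaction energy is the difference between the separate, relaxed molecules of the two sides; the comparison is of electronic energies in the gas phase; one set of geometries, optimised at B3LYP-D3(BJ)/def2-SVP, serves both levels. For this step the calculation gives a reaction energy of -76.5 kcal/mol at B3LYP-D3(BJ)/def2-SVP and of -69.4 kcal/mol at B3LYP-D3(BJ)/def2-TZVP; that is a shift of +7.1 kcal/mol. Among the 108 steps counted for this class, the median shift is +7.3 kcal/mol, with eight of ten between +6.0 kcal/mol and +9.0 kcal/mol; this step, not one of those counted, lies inside that span. For a further step in this class, add 7.3 kcal/mol to the value at B3LYP-D3(BJ)/def2-SVP, and the result estimates that step's reaction energy at B3LYP-D3(BJ)/def2-TZVP, allowing 1.7 kcal/mol, that span's farthest reach from its median; such a margin covers the move from one level to the other and says nothing of the error left at the second. Worked on this step, -76.5 kcal/mol plus 7.3 kcal/mol makes -69.2 kcal/mol; the value computed at B3LYP-D3(BJ)/def2-TZVP is -69.4 kcal/mol, a gap of 0.2 kcal/mol, inside the margin; without the median shift the two values lie 7.1 kcal/mol apart.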